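Start with what is drawn: `[CH:1]#[N+:8][CH2-:6].CC(C)(C)[C:4]#[CH:2]>>CC(C)(C)[C:4]1=[CH:2][CH:1]=[N:8][CH2:6]1`. C4 carries the tert-butyl group and C2 only a hydrogen. In the other partner C1 bears a hydrogen and is triply bound to N8, which has a formal positive charge, while C6 is a methylene end with a formal negative charge. Two bonds must form, C1-C2 and C6-C4. The product as drawn is a five-membered ring with the tert-butyl group on its carbon-carbon double bond.

The step drawn here, read from left to right, is a 1,3-dipolar cycloaddition of a nitrile ylide to an alkyne.

What might one expect from these structures? The forecaster reasoned that the ylide sat high in energy, so the barrier should be low. It reasoned that joining C6 to the substituted carbon C4 was the electronically less natural pairing, and that the tert-butyl group beside that forming bond should raise the barrier somewhat. The forecaster expected a strongly downhill reaction, because the product would keep two stable double bonds and the dipole itself was so destabilized.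

What has to be known first is how high the saddle point stands, and above what. What follows is electronic energy at ωB97M-V/def2-TZVP on geometries from B3LYP-D3(BJ)/def2-SVP in the gas phase, with each barrier counted from the separated molecules, wherever nothing else is named. The calculation gives an 11.4 kcal/mol barrier above the separated molecules, in electronic energy at ωB97M-V/def2-TZVP//B3LYP-D3(BJ)/def2-SVP in the gas phase. The blind forecast of 9.0 kcal/mol for the barrier in electronic energy above the separated molecules at ωB97M-V/def2-TZVP//B3LYP-D3(BJ)/def2-SVP in the gas phase was 2.4 kcal/mol too low.

Is bare electronic energy the right quantity to quote? Next comes a 12.4 kcal/mol barrier above the separated molecules, in electronic energy with zero-point energy at ωB97M-V/def2-TZVP//B3LYP-D3(BJ)/def2-SVP in the gas phase. The following rung brings a 12.0 kcal/mol barrier above the separated molecules, in enthalpy at ωB97M-V/def2-TZVP//B3LYP-D3(BJ)/def2-SVP in the gas phase. The next rung is the quantity that enters a rate: the difference between transition state and reactants once temperature and pressure are counted in. Here that rung stands at a 22.7 kcal/mol barrier above the separated molecules, in free energy (harmonic, 1 atm) at ωB97M-V/def2-TZVP//B3LYP-D3(BJ)/def2-SVP in the gas phase. How much hangs on the treatment of the low modes? The answer is a 23.4 kcal/mol barrier above the separated molecules, in free energy (low modes after Grimme, 1 atm) at ωB97M-V/def2-TZVP//B3LYP-D3(BJ)/def2-SVP in the gas phase. And the standard state? Its change gives a 20.8 kcal/mol barrier above the separated molecules, in free energy (harmonic, 1 M) at ωB97M-V/def2-TZVP//B3LYP-D3(BJ)/def2-SVP in the gas phase, and with the low modes treated as well, a 21.6 kcal/mol barrier above the separated molecules, in free energy (low modes after Grimme, 1 M) at ωB97M-V/def2-TZVP//B3LYP-D3(BJ)/def2-SVP in the gas phase.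

From where should the count begin? The partners also meet in a complex at the reactant end of the path, and from there the computed saddle point shows a 14.6 kcal/mol barrier above the complex of the two partners, in electronic energy at ωB97M-V/def2-TZVP//B3LYP-D3(BJ)/def2-SVP in the gas phase. The same zero yields an 18.4 kcal/mol barrier above the complex of the two partners, in free energy (harmonic, 1 atm) at ωB97M-V/def2-TZVP//B3LYP-D3(BJ)/def2-SVP in the gas phase. How far apart do the two zeros lie? Counted from the complex of the two partners the barrier in electronic energy at B3LYP-D3(BJ)/def2-SVP in the gas phase is 3.9 kcal/mol higher than counted from the separated molecules. One caution: in a basis of this size each partner borrows the other's basis functions once the two are close, which lowers the complex and the transition state by a few kcal/mol against the separated molecules (basis-set superposition).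

Where does the step lead? The path ends with a -91.6 kcal/mol reaction energy between the minima at the two ends of the path, in electronic energy at ωB97M-V/def2-TZVP//B3LYP-D3(BJ)/def2-SVP in the gas phase. The smaller basis gives a -88.2 kcal/mol reaction energy between the minima at the two ends of the path, in electronic energy at B3LYP-D3(BJ)/def2-SVP in the gas phase. The free molecules show a -94.8 kcal/mol reaction energy between the separate, relaxed molecules of the two sides, in electronic energy at ωB97M-V/def2-TZVP//B3LYP-D3(BJ)/def2-SVP in the gas phase. The blind forecast of -68.0 kcal/mol for the reaction energy in electronic energy between the separate, relaxed molecules of the two sides at ωB97M-V/def2-TZVP//B3LYP-D3(BJ)/def2-SVP in the gas phase was 26.8 kcal/mol too high.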